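Two bonds have to be made in `C/[N+:2]([O-:3])=[CH:4]/c1ccccc1F.FC[C:1]#[CH:9]>>C[N:2]1[O:3][C:1](CF)=[CH:9][C@@H:4]1c1ccccc1F`: C4-C9 and O3-C1. Alongside those, C4-N2 drops to a single bond, and C9-C1, a triple bond on the left, is a double bond on the right. N2-O3 is drawn single on both sides.

As drawn, from left to right, this step is a 1,3-dipolar cycloaddition of a nitrone to an alkyne.

Reading the left side atom by atom: N2 carries a methyl group, O3 and a double bond to C4, with a formal plus charge on N2 and a formal minus charge on O3. C4 carries one hydrogen and the fluorophenyl ring. In the other partner, C1 carries the fluoromethyl group and C9 is the terminal carbon with its one hydrogen. On the right, O3 is joined to C1 and C4 is joined to C9, so a five-membered ring closes through N2, O3, C1, C9 and C4. The formal charges are gone there, N2 keeps its methyl group, C1 keeps the fluoromethyl group, and C4 keeps the fluorophenyl ring and is now a stereocentre.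

Conventions for these notes: unless something else is named, barriers are counted from the complex of the two partners and given in electronic energy, in the gas phase, at B3LYP-D3(BJ)/def2-SVP. Also, by bond order is meant the Wiberg bond order in the IAO basis.

Where do the atoms of the two new bonds, C4 with C9 and O3 with C1, stand near the start of the stretch in which the bonds change? 3% of the way along the stretch of the path in which the bonds change, the electronic energy at B3LYP-D3(BJ)/def2-SVP in the gas phase lies 7.4 kcal/mol above the complex of the two partners; C4-C9 measures 2.60 Å (bond order 0.06), O3-C1 measures 2.49 Å (0.06).

How high is the barrier on the way to the ring? The climb comes out as a 16.4 kcal/mol barrier at B3LYP-D3(BJ)/def2-SVP in the gas phase, in electronic energy, above the complex of the two partners. Right beside it belongs an 18.5 kcal/mol barrier at ωB97M-V/def2-TZVP//B3LYP-D3(BJ)/def2-SVP in the gas phase, in electronic energy, above the complex of the two partners. The path has a single stage.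

Where does the transition state lie? The transition state comes at 41% of the stretch of the path in which the bonds change. And how far have the bond changes come at that point? Judged by how far the bond changes have come at the transition state, 33% on average (under 40% early, over 60% late), the transition state is early; the per cent of the stretch says where it lies on the way, which is another measure.

Next, back to C4 and C9, and to O3 and C1: what do the two pairs look like further along the stretch? 50% of the way along the stretch of the path in which the bonds change, the electronic energy at B3LYP-D3(BJ)/def2-SVP in the gas phase lies 15.3 kcal/mol above the complex of the two partners; C4-C9 measures 2.03 Å (bond order 0.50), O3-C1 measures 2.02 Å (0.42). At 50% of that stretch the path is not yet at its end: the energy there lies 53.2 kcal/mol above the minimum at the product end of the path. The step has a -37.9 kcal/mol reaction energy at B3LYP-D3(BJ)/def2-SVP in the gas phase, in electronic energy, between the minima at the two ends of the path.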